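`O=c1o[cH:3][cH:6][cH:7][c:8]1C(F)(F)F.C[C:4]#[CH:9]`

What does one methyl group on C4 do to this reaction? I begin with the drawn methyl case: `O=c1o[cH:3][cH:6][cH:7][c:8]1C(F)(F)F.C[C:4]#[CH:9]>>C[C:4]1=[CH:9][C@@:8]2(C(F)(F)F)C(=O)O[C@@H:3]1[CH:6]=[CH:7]2`. The ring partner is `O=c1occcc1C(F)(F)F` in both members. The other partner is `C#CC` in the methyl member and `C#C` in the hydrogen member. Nothing else differs.

I read the bonds off the drawing. Two bonds form: C8-C9 and C3-C4. C8 carries the trifluoromethyl group and sits beside the carbonyl carbon. C3 sits beside the ring oxygen. In the same step C7-C6 rises to a double bond, and C8-C7 and C6-C3 drop to single bonds. C9-C4 is drawn triple in the partner and double in the product.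

Now the group that varies. It stands on C4, and C4 is a reacting atom: it is one end of the new bond C3-C4.

I have three questions. How high is the barrier in each member? Which new bond has come further in the methyl member? What charge sits on C4 and on C9 at each transition state?

Energies now. Read every energy as electronic energy at ωB97M-V/def2-TZVP on geometries from B3LYP-D3(BJ)/def2-SVP in the gas phase unless the sentence names something else, and every barrier as measured from the separated molecules. I take the barrier from one member to the other. Going from the hydrogen member to the methyl member raises the barrier in electronic energy above the separated molecules at ωB97M-V/def2-TZVP//B3LYP-D3(BJ)/def2-SVP in the gas phase by 1.4 kcal/mol, from 22.2 kcal/mol to 23.6 kcal/mol.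

Next I go to the transition states, and I fix the terms for that. Charges are IAO charges and bond orders are Wiberg bond orders in the IAO basis, at B3LYP-D3(BJ)/def2-SVP. I take C3-C4, the bond that reaches the methyl carbon, and I set C8-C9 beside it. At the transition state of the methyl member, C3-C4 and C8-C9 are about equally far along. Two statements cover both members. The transition state is early in both members. The two members are about the same in the mean share of their change in bond order that the two forming bonds have made, the charge on C8, the charge on C3 and the synchronicity, all at the transition state.

That leaves the two carbons of the partner. I go to C4, the carbon with the varied group. The charge on C4 at the transition state of the hydrogen member, -0.20 e, is more negative than that at the transition state of the methyl member, -0.02 e. Then C9, the carbon at the other end of the triple bond. The charge on C9 at the transition state of the hydrogen member, -0.16 e, is more positive than that at the transition state of the methyl member, -0.19 e.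

Where does the step end for each member? The reaction energy in electronic energy between the separate, relaxed molecules of the two sides at ωB97M-V/def2-TZVP//B3LYP-D3(BJ)/def2-SVP in the gas phase for the methyl member, -39.3 kcal/mol, is higher than that for the hydrogen member, -40.6 kcal/mol. I take one more look at the barrier, on the geometries themselves. The barrier in electronic energy above the separated molecules at B3LYP-D3(BJ)/def2-SVP in the gas phase for the methyl member, 19.3 kcal/mol, is higher than that for the hydrogen member, 17.9 kcal/mol.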